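Faced with `CC(=O)[N-:2]/[N+:6](C)=[N:4]/C(F)(F)F.Cl[C:3]#[CH:1]>>CC(=O)[N:2]1[N:6](C)[N:4](C(F)(F)F)[C:3](Cl)=[CH:1]1`, the forecaster thought of three linked nitrogens acting as a dipole that would reach across a triple bond and close a ring. The step drawn here, read from left to right, is a 1,3-dipolar cycloaddition of an azimine to an alkyne. Partner A is `CC(=O)[N-:2]/[N+:6](C)=[N:4]/C(F)(F)F`, which bears N2, N4 and N6, and partner B is `[CH:1]#[C:3]Cl`, which bears C1 and C3.

What can be read from the drawing comes before anything else. N2 carries the acetyl group and the formal negative charge, N6 carries the methyl group and the formal positive charge, and N4 carries the trifluoromethyl group. On the other molecule, C3 bears the chlorine and C1 bears the hydrogen. Two bonds form, N2-C1 and N4-C3, and the new ring has five atoms: N2, N6, N4, C3 and C1. C3-C1 is triple on the left of the drawing and double on the right, and N4-N6 goes from double to single.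

From here the forecaster had only reasoning to go on. It reasoned that so reactive a dipole should need only a low electronic barrier to reach this alkyne. It reasoned that bringing two molecules together should carry an entropic penalty, which should land on top of that barrier in free energy. The forecaster reasoned that N2 would act as the nucleophilic end and would seek the unsubstituted carbon C1. It judged N4 to be the weaker partner and C3 to be the less favourable site. The forecaster expected N2-C1 to be the shorter of the two new contacts at the transition state. It reasoned that the two lengths should differ only moderately, with both ends tied to one cationic centre and a mildly polarised alkyne. The forecaster concluded that an exergonic ring closure with modest reorganisation of the dipole would put the transition state midway, central in character.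

Each of those claims needs a number behind it. Take the geometry to begin with: how far apart are the reacting atoms at the saddle point? The optimised structure has N4-C3 measuring 2.28 Å at the transition state. The forecast of 2.34 Å for N4-C3 is 0.06 Å longer than the calculated value and counts as a hit. The other contact comes out with N2-C1 measuring 2.11 Å. The forecast of 2.18 Å for N2-C1 is 0.07 Å longer than the calculated value and counts as a hit. N4-C3 at the transition state, 2.28 Å, is longer than N2-C1, 2.11 Å. How far do these contacts still have to travel? The path ends with N4-C3 measuring 1.44 Å at the product end of the path and N2-C1 measuring 1.40 Å.

A distance leaves open how much bonding is present, and that has to be asked separately. Here, by bond order is meant the Wiberg bond order in the IAO basis, by charge the IAO charge, at B3LYP-D3(BJ)/def2-SVP. The saddle point has an N4-C3 bond order of 0.26 at the transition state and an N2-C1 bond order of 0.33. And what of the bonds already present in the two molecules? They stand at an N4-N6 bond order of 1.33, an N2-N6 bond order of 1.30 and a C3-C1 bond order of 2.44. Progress can then be put as a share of the whole change: N4-C3 has covered 26% of the way to its product bond order, and N2-C1 has covered 30% of the way to its product bond order. The two forming bonds have made 28% of their change in bond order on average. The blind forecast that the transition state would be central does not hold: the saddle point is early. The path has a single stage.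

Which pair of frontier orbitals lies closer in energy? The gap from the HOMO of partner B to the LUMO of partner A at B3LYP-D3(BJ)/def2-SVP, 4.5 eV, is smaller than the gap from the HOMO of partner A to the LUMO of partner B at B3LYP-D3(BJ)/def2-SVP, 8.4 eV. And has charge crossed between the molecules at the saddle point? The calculation places a net charge of -0.01 e on partner A at the transition state and a net charge of 0.01 e on partner B at the transition state.

That leaves the price of all this, and a convention has to be fixed before any energy can be read: unless something else is named, an energy here is a free energy (low modes after Grimme, 1 atm) at ωB97M-V/def2-TZVP on geometries from B3LYP-D3(BJ)/def2-SVP in the gas phase, and a barrier is counted from the separated molecules. How far does the whole step run? Between its two ends the calculation has a reaction energy of -53.2 kcal/mol in free energy (low modes after Grimme, 1 atm) between the separate, relaxed molecules of the two sides at ωB97M-V/def2-TZVP//B3LYP-D3(BJ)/def2-SVP in the gas phase. What must be paid to bend the molecules into their shapes at the saddle point? The electronic distortion energy of partner A at B3LYP-D3(BJ)/def2-SVP in the gas phase, 6.4 kcal/mol, is smaller than that of partner B, 11.7 kcal/mol. Set against that cost is an electronic interaction energy of -10.0 kcal/mol between the two distorted partners at the transition state at B3LYP-D3(BJ)/def2-SVP in the gas phase. The electronic profile then comes out with an 8.2 kcal/mol barrier in electronic energy above the separated molecules at B3LYP-D3(BJ)/def2-SVP in the gas phase. One question remains, the height of the climb in free energy, and the answer is a 27.6 kcal/mol barrier in free energy (low modes after Grimme, 1 atm) above the separated molecules at ωB97M-V/def2-TZVP//B3LYP-D3(BJ)/def2-SVP in the gas phase. The blind forecast of 22.0 kcal/mol for the barrier in free energy (low modes after Grimme, 1 atm) above the separated molecules at ωB97M-V/def2-TZVP//B3LYP-D3(BJ)/def2-SVP in the gas phase lies 5.6 kcal/mol under the calculated value.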